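Where does the transition state lie when this silyl group moves from carbon to oxygen, and how high is the barrier?

Good question, and we can take it slowly, starting from the drawing. Here is the reaction: `C[C:1](=[O:8])[C@H:5](c1ccoc1)[SiH:6](C)C>>C/[C:1]([O:8][SiH:6](C)C)=[CH:5]/c1ccoc1`. On the left, C5 carries one hydrogen, a furan ring joined through one of its ring carbons, and the silicon atom Si6. Next to C5 stands the carbonyl carbon C1, which bears a methyl group and the doubly bonded oxygen O8, so the molecule is a ketone with its silyl group on the neighbouring carbon. Si6 itself holds two methyl groups and one hydrogen. On the right, Si6 is bonded to O8, and C5 keeps its hydrogen and its furan ring. C1 still bears its methyl group, and it now shares a double bond with C5. The silicon-hydrogen bond and the ring are drawn alike on both sides. The step drawn here, read from left to right, is a 1,3-shift of a silyl group from carbon to oxygen.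

Read the bond changes straight off the two sides. Si6-O8 forms and Si6-C5 breaks. C5-C1 rises to a double bond, and C1-O8 drops to a single bond. The atoms to watch are therefore Si6, C5 and O8.

Two conventions for the numbers ahead: energies are given in electronic energy at B3LYP-D3(BJ)/def2-SVP in the gas phase, unless something else is named, and a barrier is counted from the minimum at the reactant end of the path. Also, charges are IAO charges and bond orders are Wiberg bond orders in the IAO basis.

Take Si6 and look at its distance to O8 and to C5. At 1% of the stretch of the path in which the bonds change the electronic energy at B3LYP-D3(BJ)/def2-SVP in the gas phase is 11.8 kcal/mol above the minimum at the reactant end of the path, with Si6-O8 at 2.53 Å (bond order 0.07), Si6-C5 at 1.96 Å (0.75).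

Where does the transition state lie? The transition state comes at 52% of the stretch of the path in which the bonds change. How far have the bond changes come there? Judged by how far the bond changes have come at the transition state, 53% on average (under 40% early, over 60% late), the transition state is central; the per cent of the stretch says where it lies on the way, which is another measure. Along the path the bonds change in one stage.

What do Si6-O8 and Si6-C5 look like next to the transition state? At 51% of the stretch of the path in which the bonds change the electronic energy at B3LYP-D3(BJ)/def2-SVP in the gas phase is 33.7 kcal/mol above the minimum at the reactant end of the path, with Si6-O8 at 2.01 Å (bond order 0.38), Si6-C5 at 2.31 Å (0.36). At 51% of that stretch the path is not yet at its end: the energy there lies 45.9 kcal/mol above the minimum at the product end of the path. The step has a reaction energy in electronic energy between the minima at the two ends of the path at B3LYP-D3(BJ)/def2-SVP in the gas phase that comes to -12.2 kcal/mol.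

How high, then, is the barrier? The calculation gives a barrier in electronic energy above the minimum at the reactant end of the path at B3LYP-D3(BJ)/def2-SVP in the gas phase that comes to 33.7 kcal/mol. Beside it stands a barrier in electronic energy above the minimum at the reactant end of the path at ωB97M-V/def2-TZVP//B3LYP-D3(BJ)/def2-SVP in the gas phase that comes to 31.1 kcal/mol.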